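The bonds to be made and broken can be read by atom label from the step as drawn, `CO[C@@H:7]1[C:8](=O)[CH:9]=[C:3]1C[Si](C)(C)C>>CO/[CH:7]=[C:3](/C[Si](C)(C)C)[CH:9]=[C:8]=O`. C8-C7 breaks, and it is the one bond that is lost; no bond forms between atoms that were unconnected. C8-C9 rises to a double bond, C3-C7 rises to a double bond, and C9-C3 drops to a single bond. The step drawn here, read from left to right, is an electrocyclic ring opening of a cyclobutenone to a vinylketene.

The left-hand structure is a four-membered ring that carries a ketone and a ring double bond. Going round that ring, the atoms are C7, C8, C9 and C3, and C3 is joined back to C7. C7 bears the methoxy group and one hydrogen, C8 is the carbonyl carbon, C9 bears one hydrogen, and C3 bears the trimethylsilylmethyl group. The right-hand structure is an open chain. There the methoxy group stands on C7, C7 is doubly bonded to C3, C3 still bears the trimethylsilylmethyl group and is singly bonded to C9, and C9, C8 and the oxygen are linked by two consecutive double bonds. The bonds to the methoxy group and to the trimethylsilylmethyl group are drawn unchanged on both sides. C7 is a stereocentre on the left and a doubly bonded carbon on the right.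

What remains open cannot be read from the drawing. How high is the barrier to this change? Where along the path does the transition state lie? In how many stages does the path run? And how does the energy of the open chain stand against that of the ring?

The level is B3LYP-D3(BJ)/def2-SVP in the gas phase and the energies are given in electronic energy, unless something else is named; a barrier is counted from the minimum at the reactant end of the path. Along the path the bond to read is C8-C7, by its length and its bond order; by bond order is meant the Wiberg bond order in the IAO basis. On the calculated climb, the atoms to look at are C8 and C7: at 22% of the stretch of the path in which the bonds change the electronic energy at B3LYP-D3(BJ)/def2-SVP in the gas phase is 21.8 kcal/mol above the minimum at the reactant end of the path, with C8-C7 at 1.84 Å (bond order 0.73). The next place to look is the top of the climb, the saddle point. There the calculation finds a barrier of 34.2 kcal/mol in electronic energy above the minimum at the reactant end of the path at B3LYP-D3(BJ)/def2-SVP in the gas phase, set beside a barrier of 37.1 kcal/mol in electronic energy above the minimum at the reactant end of the path at ωB97M-V/def2-TZVP//B3LYP-D3(BJ)/def2-SVP in the gas phase. The transition state comes at 58% of the stretch of the path in which the bonds change, and judged by how far the bond changes have come, the transition state is late. The path runs in one stage. Beyond the saddle point, C8 and C7 are the atoms to read once more: at 75% of the stretch of the path in which the bonds change the electronic energy at B3LYP-D3(BJ)/def2-SVP in the gas phase is 31.5 kcal/mol above the minimum at the reactant end of the path, with C8-C7 at 2.33 Å (bond order 0.23). At 75% of that stretch the path is not yet at its end: the energy there lies 32.4 kcal/mol above the minimum at the product end of the path. The step as a whole comes with a -0.9 kcal/mol reaction energy in electronic energy between the minima at the two ends of the path at B3LYP-D3(BJ)/def2-SVP in the gas phase.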